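`FC(F)(F)[C:3]#[N+:2][O-:7].COc1ccc(C[C:1]#[CH:9])cc1>>COc1ccc(C[c:1]2[c:3](C(F)(F)F)[n:2][o:7][cH:9]2)cc1`

`[CH:3]#[N+:2][O-:7].COc1ccc(C[C:1]#[CH:9])cc1>>COc1ccc(C[c:1]2[cH:3][n:2][o:7][cH:9]2)cc1`

One class holds both reactions shown: taken from left to right as drawn, either one is a 1,3-dipolar cycloaddition of a nitrile oxide to an alkyne.

The trifluoromethyl member and the hydrogen member share one partner on the left-hand side: a terminal alkyne, with C9 carrying its hydrogen and C1 carrying a methylene linker to a para-methoxyphenyl ring. The other partner on that side is a nitrile oxide in each member, a chain of C3, N2 and O7 with a triple bond between C3 and N2, a formal positive charge on N2 and a formal negative charge on O7. On the right-hand side of each member stands one molecule, an isoxazole, whose five-membered ring runs C1, C3, N2, O7, C9 and back to C1. The formal charges are gone in that product. Two new bonds appear: C3-C1 forms between the nitrile oxide carbon and the internal alkyne carbon, and O7-C9 forms between the oxygen and the terminal alkyne carbon. The two triple bonds of the left-hand side are gone as well: C3 and N2, and likewise C1 and C9, remain neighbours, now joined by ring bonds. The one group that changes from member to member is the substituent on C3: a trifluoromethyl group in the trifluoromethyl member, a hydrogen atom in the hydrogen member. On the left-hand side this group sits directly on C3, an atom whose bonds change. On the right-hand side it sits on the same atom, now a ring carbon bonded to both N2 and C1.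

Lower means more negative or less positive, and a lower member is named only where the two differ by more than 1.0 kcal/mol; the same structures, those optimised at B3LYP-D3(BJ)/def2-SVP, are used at both levels; a reaction energy is, for both members, the difference between the separate, relaxed molecules of the two sides, left-hand side subtracted from right-hand side; neither the kind of energy nor the medium changes: each number is an electronic reaction energy in the gas phase.

At B3LYP-D3(BJ)/def2-SVP, -88.0 kcal/mol is computed as the reaction energy of the trifluoromethyl member, -81.3 kcal/mol as that of the hydrogen member; the difference comes to 6.7 kcal/mol, and the lower value belongs to the trifluoromethyl member.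

The reaction energies at ωB97M-V/def2-TZVP are -90.8 kcal/mol (the trifluoromethyl member) and -83.5 kcal/mol (the hydrogen member): the trifluoromethyl member is lower in reaction energy by 7.3 kcal/mol.

Run the hydrogen member's reaction forwards and the trifluoromethyl member's backwards, on paper: the energy of that exchange is the hydrogen member's reaction energy less the trifluoromethyl member's.

The step from B3LYP-D3(BJ)/def2-SVP to ωB97M-V/def2-TZVP changes the reaction energy of the trifluoromethyl member by -2.8 kcal/mol and that of the hydrogen member by -2.2 kcal/mol: the difference goes from +6.7 kcal/mol to +7.3 kcal/mol, a change of 0.6 kcal/mol.

The count for this class covers 101 pairs built from 82 reactions: by size, reaction energies shift by 3.1 kcal/mol in the median and differences change by 0.5 kcal/mol; eight in ten differences change by no more than 1.1 kcal/mol; ranking is possible at B3LYP-D3(BJ)/def2-SVP for 61 pairs: at ωB97M-V/def2-TZVP the ranking comes out the same in 51, opposite in none, too close to call in 10; this pair was itself counted.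

For one more pair from the class, the difference at B3LYP-D3(BJ)/def2-SVP is kept as the estimate at ωB97M-V/def2-TZVP, with 1.1 kcal/mol either way covering eight cases out of ten; the ranking is kept in 51 of 61 ranked pairs; for a single reaction energy the median shift is 3.1 kcal/mol, two times the difference's 0.5 kcal/mol or more; agreement between the two settings is counted; the accuracy of either level is a separate matter.

This pair: a change of 0.6 kcal/mol in the difference, within the 1.1 kcal/mol that covers eight pairs in ten; at B3LYP-D3(BJ)/def2-SVP as at ωB97M-V/def2-TZVP, the lower reaction energy belongs to the trifluoromethyl member.

How often such an estimate holds was counted on some computed cases of the class; for further cases it may hold less often.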